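How high is the barrier when an aromatic ring swings past its neighbour? I start with the drawings and keep my eye on the bonds that turn. The energies and structures are those of OrbMol v2, a neural network potential. I take the molecules in turn, and at each I check what sits on the axis and what flanks it.

Compound P is `c1c2c([o:5][c:6](-[c:2]3[c:4]([C:1](=O)N)ccc[cH:3]3)[c:7]2Br)ccc1Cn1c(C(O)=O)c(Cl)nc1CCCC`. The bond C2-C6 joins a benzene ring to the furan ring of a benzofuran. Next to the axis of compound P, C7 bears a bromine, O5 is bare, C4 bears an acyl carbon and C3 bears a hydrogen. C1 is the carbon of a primary amide. Further out, a methylene links the benzofuran to an imidazole, which carries a butyl chain, a chlorine and a carboxylic acid. I picture the swing. In the flat form of compound P C4 lines up with O5, and C3 with C7. The twist of one ring against the other of compound P is about 55° at the outset, 0° at the top and about 50° at the finish. C4-C1 of compound P turns as well on the way. At the top, where C4 of compound P meets O5, C1···O5 is down to 2.58 Å.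

Compound Q is `CC(C)c1[s:13][c:12]([c:10]([C:15](OCC)=O)n1)-[c:9]1[c:11]2ccncc2cc[cH:8]1`. The bond C12-C9 joins a thiazole ring to the benzene ring of an isoquinoline. Next to the axis of compound Q, C10 bears an acyl carbon, S13 is bare, C11 belongs to a fused ring and C8 bears a hydrogen. C15 is the carbonyl carbon of an ethyl ester. An isopropyl group sits on the thiazole carbon between its nitrogen and S13. I follow the same swing here. At the top C10 of compound Q faces C8 and S13 faces C11. The twist about C12-C9 of compound Q reads 1° at the top, against about 65° at the outset and about 75° at the finish. C15-C10 of compound Q turns as well on the way. Where C10 of compound Q passes C8, the nearest approach is C15···H8 at 2.17 Å.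

Compound R is `COc1c[c:19](Br)[c:21](-[n:20]2[c:17]3c(n[n:18]2)c(-c2c(C(F)(F)F)cccc2)nc(C)[n:16]3)[c:22]([O:23]C)c1`. Here a nitrogen sits on the axis. The bond N20-C21 joins a benzene ring to a triazole ring fused to a pyrimidine. Around N20-C21 of compound R, N18 is bare, C17 belongs to a fused ring, C22 bears a methoxy group and C19 bears a bromine. The benzene ring holds another methoxy group as well. The pyrimidine carries a methyl group and a phenyl ring, and that phenyl ring bears a trifluoromethyl group. N16 sits in the pyrimidine, bonded to C17, and O23 is the oxygen on C22. In the flat form of compound R C17 lines up with C22, and N18 with C19. At the top the angle between the two ring planes of compound R comes to 1°; it is about 80° at the outset and about 80° at the finish. Where C17 of compound R passes C22, the nearest approach is N16···O23 at 2.52 Å.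

Now I have all the drawings in front of me. Each shows a rotation around the bond that joins two aromatic rings, through the plane. How do the barriers rank? The potential stands in for ωB97M-V with def2-TZVPD. I turn to the energies, in the order of the drawings. Energies are gas-phase electronic energy, counted from the starting minimum. I find a saddle point 5.1 kcal/mol above the start for compound P. The end of compound P lies 1.5 kcal/mol above the start. Next comes a saddle point 11.1 kcal/mol above the start for compound Q. The end minus the start of compound Q is 0.4 kcal/mol, too little to call one the lower. Last stands a 22.4 kcal/mol barrier for compound R. One starting conformer of each molecule was followed. The end of compound R lies at 0.2 kcal/mol against the start, which counts as level. One saddle point was found in each molecule, and more may exist. That completes the energies, and I can set them in order. Ranked by rising barrier: compound P, compound Q, compound R. A caution stays with me as I read that order. These molecules differ in more than the groups beside the axis.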